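`O=[C:8]=[CH2:9].NC[CH2:1][NH2:5]`

Notes on one step, straight from the drawing. On the diamine side the reacting atoms are C1 and N5: C1 is a methylene carbon bearing H1, one further hydrogen, N5 and an aminomethyl group, and N5 is a primary amino nitrogen bearing H5 and one further hydrogen. On the ketene side the reacting atoms are C8 and C9: C8 carries the oxygen through a double bond, and C9 is a methylene end. So the partners are ketene and ethylenediamine, drawn with their products here: `O=[C:8]=[CH2:9].NC[CH2:1][NH2:5]>>O=[CH:8][CH3:9].[H]/[N:5]=[CH:1]\CN`.

Two carbon-hydrogen bonds form, a carbon-hydrogen bond breaks, a hydrogen-nitrogen bond breaks, a carbon-nitrogen single bond becomes a double bond and a carbon-carbon double bond becomes a single bond: this step and the other members of its class, steps that start from two molecules, taken from a public data set and computed anew, share this pattern of bonds. Of a structure only the changing bonds, and which of them have an atom in common, decide on membership; 10 non-hydrogen atoms is the largest member's size.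

Now the bonds, by label. C1-H1 breaks and C8-H1 forms, which puts H1 on the carbon that carries the oxygen. N5-H5 breaks and C9-H5 forms, which puts H5 on the methylene end of ketene. C1-N5 rises to a double bond, and C9-C8 drops to a single bond. At the saddle point the reacting atoms form a ring of six atoms: C8, H1, C1, N5, H5 and C9. What is new in the products: ketene has become acetaldehyde, with C9 now a methyl carbon and C8 an aldehyde carbon bearing H1, and the diamine has become an imine, in which C1 bears one hydrogen and the aminomethyl group, and N5 bears one hydrogen.

Measured from the separated molecules, the two barriers share one level, B3LYP-D3(BJ)/def2-SVP, which also gave geometries and harmonic frequencies; each gas counts as ideal, 1 atm, 298.15 K; in this class two molecules meet at the saddle point. The Gibbs free energy of activation is the electronic barrier plus the changes in zero-point energy and thermal enthalpy, plus the entropy term, which is minus the temperature times the change in entropy. A correction of +12.9 kcal/mol leads from this step's barrier of 46.7 kcal/mol in electronic energy to 59.6 kcal/mol in free energy. At the saddle point the two partners travel and tumble as one body; the free motion that is lost shows in the entropy term, +13.6 kcal/mol by itself. 51 of this class's steps give a median correction of +8.4 kcal/mol; their middle four fifths span +7.5 kcal/mol to +9.2 kcal/mol; the step told here lies over that range. To estimate a further step of this class, add 8.4 kcal/mol to its electronic barrier and expect to be within 0.9 kcal/mol, as for at least four in five counted steps. Checked on this step itself: 55.1 kcal/mol from the rule, 59.6 kcal/mol from the calculation, a distance of 4.5 kcal/mol, outside the margin. On the same geometries the more reliable ωB97M-V/def2-TZVP gives this step an electronic barrier of 56.2 kcal/mol.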